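`CC(=O)[C:10]1=[C:9](C)[N:5](C)[C:2](=[O:4])[C:8]1=[O:7]>>CC(=O)[C:10](/[C:9](C)=[N:5]/C)=[C:8]=[O:7].[C-:2]#[O+:4]`

`C[C:9]1=[C:10](Cl)[C:8](=O)[C:2](=[O:4])[N:5]1C>>C/[C:9]([C:10](Cl)=[C:8]=O)=[N:5]\C.[C-:2]#[O+:4]`

As drawn, from left to right, either reaction is a loss of carbon monoxide from a pyrrole-2,3-dione to an imidoylketene.

Same in both the acetyl member and the chloro member: the ring and the reacting atoms. Each reactant is a five-membered ring of four carbons and one nitrogen. N5 carries a methyl group and sits between C2 and C9. C9 carries another methyl group and is double-bonded to C10. C2 and C8 are adjacent carbonyl carbons, C2 with O4 and C8 with O7. Two bonds break, N5-C2 and C2-C8, and that takes C2 and O4 out of the ring as carbon monoxide, with C2-O4 drawn as a triple bond there. No new bond forms between atoms that were apart. The ring is open now: N5-C9 rises to a double bond, C10-C9 drops to a single bond, and C8-C10 rises to a double bond. C8 and O7 make up the ketene end of the imidoylketene, the other product.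

The one change is the group on C10: an acetyl group in the acetyl member, a chlorine atom in the chloro member. C10 is in neither breaking bond. It stands next to C8, which is on the breaking C2-C8 bond, and its own bonds to C8 and C9 are the ones that change order.

The geometries come from the gas phase for both media; every barrier below is an electronic energy at B3LYP-D3(BJ)/def2-SVP; the two barriers have one kind of zero: the reactant at its lowest located minimum; which barrier is the lower is said only for gaps over 1.0 kcal/mol.

In the gas phase the calculation gives 50.4 kcal/mol for the acetyl member and 51.1 kcal/mol for the chloro member, a gap of 0.7 kcal/mol: too close to call.

The acetyl member's barrier stands at 56.2 kcal/mol and the chloro member's at 57.6 kcal/mol in a conductor-like polarizable continuum model of acetonitrile: the two lie 1.4 kcal/mol apart, and the acetyl member has the lower barrier.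

Set against the gas phase, the conductor-like model of acetonitrile moves the acetyl member's barrier by +5.8 kcal/mol and the chloro member's by +6.5 kcal/mol: the gap (the chloro member's barrier less the acetyl member's) goes from +0.7 kcal/mol to +1.4 kcal/mol and so moves by 0.7 kcal/mol.

Across 202 counted pairs of 139 reactions in this class, a gap moves by 0.7 kcal/mol in the median where a barrier moves by 5.0 kcal/mol (sizes alone), and by 1.6 kcal/mol or less in eight pairs of ten; of the 139 pairs whose gap is called in the gas phase, the order is kept in the conductor-like model of acetonitrile by 125, turned round by none and too close to call for 14; the count holds this pair too.

If a further pair of this class is in question, the gap in the gas phase carries over to the conductor-like model of acetonitrile as it is, within 1.6 kcal/mol in eight cases of ten; the barriers themselves move at least twice as far: 5.0 kcal/mol in the median against 0.7 kcal/mol; what is counted is how the change of medium carries through a pair, not the error of the continuum model.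

Worked on this pair: a move of 0.7 kcal/mol, within the 1.6 kcal/mol that eight of ten keep; the order of the two is too close to call in the gas phase and called in the conductor-like model of acetonitrile, with the acetyl member the lower.

How often such an estimate holds was counted on some computed cases of the class; for further cases it may hold less often.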